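`N[O:8][C:4](=[O:9])/[C:5](N)=[CH:6]\N`

Four atoms make up the ring in which the bonds change at the saddle point: C4, C5, C6 and O8. The reactant `N[O:8][C:4](=[O:9])/[C:5](N)=[CH:6]\N` carries the aminooxy group on the carbonyl carbon C4, and the product `N[O:8][CH:6](N)[C:5](N)=[C:4]=[O:9]` carries it on C6. The drawn structures show what this shift requires. C6-O8 forms and C4-O8 breaks. C5-C6 drops to a single bond, while C4-C5 rises to a double bond, so that C5, C4 and O9 end as a cumulated unit. O9 stays outside the ring.

The case is of interest for a narrow question. How high is the barrier of this migration, and how does that number move when the level of theory is changed while the geometries are kept? As to convention, barriers are counted from the minimum at the reactant end of the path; unless something else is named they are given in electronic energy, in the gas phase, at B3LYP-D3(BJ)/def2-SVP. The calculation gives a barrier of 51.8 kcal/mol in electronic energy above the minimum at the reactant end of the path at B3LYP-D3(BJ)/def2-SVP in the gas phase. For the balance of the step it gives a reaction energy of 36.8 kcal/mol in electronic energy between the minima at the two ends of the path at B3LYP-D3(BJ)/def2-SVP in the gas phase.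

What does the dispersion term contribute? With that term removed the calculation gives a barrier of 52.3 kcal/mol in electronic energy above the minimum at the reactant end of the path at B3LYP/def2-SVP//B3LYP-D3(BJ)/def2-SVP in the gas phase. Put as a shift, at B3LYP-D3(BJ)/def2-SVP, in electronic energy, the D3(BJ) dispersion term moves the barrier, counted from the minimum at the reactant end of the path, by 0.5 kcal/mol, which counts as about the same.

Two further levels were applied as single points. The calculation gives a barrier of 54.0 kcal/mol in electronic energy above the minimum at the reactant end of the path at M06-2X/def2-TZVP//B3LYP-D3(BJ)/def2-SVP in the gas phase, accompanied by a reaction energy of 33.1 kcal/mol in electronic energy between the minima at the two ends of the path at M06-2X/def2-TZVP//B3LYP-D3(BJ)/def2-SVP in the gas phase. In terms of the shift, set against B3LYP-D3(BJ)/def2-SVP, M06-2X/def2-TZVP//B3LYP-D3(BJ)/def2-SVP raises the barrier, counted from the minimum at the reactant end of the path, by 2.2 kcal/mol, both in electronic energy in the gas phase.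

The remaining level yields a barrier of 51.1 kcal/mol in electronic energy above the minimum at the reactant end of the path at ωB97M-V/def2-TZVP//B3LYP-D3(BJ)/def2-SVP in the gas phase, and beside it stands a reaction energy of 33.2 kcal/mol in electronic energy between the minima at the two ends of the path at ωB97M-V/def2-TZVP//B3LYP-D3(BJ)/def2-SVP in the gas phase. What is shown is limited to these four levels and this one saddle point. For the final comparison, set against B3LYP-D3(BJ)/def2-SVP, ωB97M-V/def2-TZVP//B3LYP-D3(BJ)/def2-SVP moves the barrier, counted from the minimum at the reactant end of the path, by 0.7 kcal/mol, which counts as about the same, both in electronic energy in the gas phase.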